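`[H]/N=[CH:4]\[NH:6]C.N/[CH:8]=[CH:2]\O`

Two nitrogens sit on C4 as drawn, an imine nitrogen carrying one hydrogen and the amine nitrogen N6 carrying a methyl group, while the two alkene carbons of the partner each bear one further group, a hydroxyl group on C2 and an amino group on C8: `[H]/N=[CH:4]\[NH:6]C.N/[CH:8]=[CH:2]\O>>[H]/N=[CH:4]\[CH:2](O)[CH:8](N)[NH:6]C`. This step is classed by the bonds that change in it: a carbon-carbon bond forms, a carbon-nitrogen bond forms, a carbon-nitrogen bond breaks and a carbon-carbon double bond becomes a single bond; the other members are steps that start from two molecules, taken from a public data set and computed anew, that share this pattern. For the class it counts which bonds change and which of them share an atom, nothing else in the molecules; no member has more than 10 non-hydrogen atoms. One molecule is a formamidine, in which C4 also carries a hydrogen and N6 has a hydrogen beside its methyl group. The other is an amino-substituted enol of two carbons, with one hydrogen on each of C2 and C8. The N6-C4 bond breaks, and N6 attaches to C8 in the new bond N6-C8. C4 is joined to C2 in the new bond C4-C2, and C2-C8 drops to a single bond. At the saddle point the reacting atoms C4, C2, C8 and N6 form a ring of four atoms. New in the product is a chain of three carbons ending in the imine carbon C4: C2 now bears C4 and its hydroxyl group, and C8 bears its amino group and the methylamino group.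

Both barriers are electronic energies in the gas phase, counted from the separated molecules, on geometries from B3LYP-D3(BJ)/def2-SVP. Between B3LYP/def2-SVP and B3LYP-D3(BJ)/def2-SVP this step's barrier moves by -6.4 kcal/mol: from 55.2 kcal/mol to 48.8 kcal/mol. Over 217 steps of the class, computed alike, that change has a median of -7.1 kcal/mol; its middle eight tenths run from -9.3 kcal/mol to -5.9 kcal/mol: this step lies inside that span. For a next step of this class computed alike, add the class's median to its barrier at B3LYP/def2-SVP and allow 2.2 kcal/mol either way for the barrier at B3LYP-D3(BJ)/def2-SVP: eight of ten or more of the counted steps lay inside. This step's own barriers, 55.2 kcal/mol at B3LYP/def2-SVP and 48.8 kcal/mol at B3LYP-D3(BJ)/def2-SVP, differ by 6.4 kcal/mol; with the median added the sum reads 48.1 kcal/mol and misses by 0.7 kcal/mol: within the allowance. The 217 steps counted include this step.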